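`C[C:9]1=[C:4](c2cc(F)cc(F)c2)[CH2:3][CH:7]=[CH:1][CH2:5]1`

A methyl group and a difluorophenyl group sit next to the reacting hydrogens of this step: the methyl group on C9, the aryl group on C4, and C9 and C4 are the two ends of one ring double bond. The two fluorine atoms of the aryl group stand meta to the bond that joins it to C4. The reaction as drawn is `C[C:9]1=[C:4](c2cc(F)cc(F)c2)[CH2:3][CH:7]=[CH:1][CH2:5]1>>C[c:9]1[c:4](-c2cc(F)cc(F)c2)[cH:3][cH:7][cH:1][cH:5]1.[H][H]`. As drawn, from left to right, this step is a loss of dihydrogen from a cyclohexa-1,4-diene to an arene.

What does the ring of the reactant hold? Its six atoms run C9, C4, C3, C7, C1, C5 and back to C9. C4-C9 is one double bond and C1-C7 is the other. C3 and C5 are methylene carbons: C3 is joined to C4 and C7, C5 to C1 and C9. C1 and C7 bear one hydrogen each and no other group.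

Where do the two lost hydrogens come from? H3 stands on C3 and H5 on C5. These two carbons lie opposite each other in the ring, with C4 and C9 on one path between them and C7 and C1 on the other. The aryl-bearing carbon is a neighbour of C3, and the methyl-bearing carbon is a neighbour of C5.

Which bonds change? H3-C3 breaks and C5-H5 breaks, and the new bond H3-H5 forms, which gives `[H][H]`. C3-C4, C3-C7, C9-C5 and C5-C1 are drawn single in the reactant and gain double-bond character. C4-C9 and C1-C7 are drawn double there and become arene bonds.

What is new in `C[c:9]1[cH:5][cH:1][cH:7][cH:3][c:4]1-c1cc(F)cc(F)c1`? The ring is an arene: C3, C7, C1 and C5 bear one hydrogen each, C9 the methyl group and C4 the aryl group.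

Electronic energies in the gas phase, barriers from the reactant at its lowest located minimum; both levels on geometries from B3LYP-D3(BJ)/def2-SVP. 47.5 kcal/mol at B3LYP/def2-SVP, 45.2 kcal/mol at B3LYP-D3(BJ)/def2-SVP: this step's barrier moves by -2.3 kcal/mol between the two. Its class, 73 steps computed alike, has a median of -2.3 kcal/mol for that change, with eight of ten from -2.5 kcal/mol to -1.8 kcal/mol: this step lies inside that span. What to allow for on a next step of this class computed alike: 0.5 kcal/mol around the barrier at B3LYP/def2-SVP with the class's median added, as in eight of ten or more of these steps. Tried on this step: 45.2 kcal/mol expected, 45.2 kcal/mol found at B3LYP-D3(BJ)/def2-SVP: off by 0.0 kcal/mol, inside the allowance.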